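Which bonds between the labelled atoms are broken and made in `CO[C:2]1=[C:9]([Si](C)(C)C)[CH2:8][C:3](=O)[O:7][CH2:4]1>>CO[C:2]([C:9]([Si](C)(C)C)=[CH2:8])=[CH2:4].O=[C:3]=[O:7]`, and what does each reacting atom bear?

The step drawn here, read from left to right, is a retro-hetero-Diels-Alder loss of carbon dioxide from a 3,6-dihydro-2-pyranone to a diene.

Two bonds must break, C8-C3 and C4-O7, and both belong to the six-membered ring of `CO[C:2]1=[C:9]([Si](C)(C)C)[CH2:8][C:3](=O)[O:7][CH2:4]1`, whose members run C2, C9, C8, C3, O7, C4. No pair of atoms that stands apart in the reactant becomes bonded. In the reactant, C2 carries the methoxy group and is double-bonded to C9, which carries the trimethylsilyl group. C8 and C4 are methylene carbons: C8 links C9 to C3, and C4 links C2 to O7. C3 is the carbonyl carbon of the ring ester, and O7 is the ester oxygen within the ring. C8-C9 rises to a double bond, C2-C4 rises to a double bond and O7-C3 rises to a double bond, while C9-C2 drops to a single bond. The open chain `[CH2:4]=[C:2](OC)[C:9](=[CH2:8])[Si](C)(C)C` is a diene with methylene ends at C8 and C4, and `O=[C:3]=[O:7]` holds C3 between two doubly bonded oxygens, O7 among them.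

B3LYP-D3(BJ)/def2-SVP, gas phase, for energies, geometries and harmonic frequencies alike; in this class one molecule passes through the saddle point, and both barriers count from the reactant at its lowest located minimum. The energy that vibrations keep at absolute zero, the zero-point energy, differs between starting point and saddle point: that difference is added to the electronic barrier. This step's barrier is 38.3 kcal/mol in electronic energy and 36.3 kcal/mol with zero-point energy: a correction of -2.0 kcal/mol. Counted over 491 of the class's steps, the correction has a median of -2.5 kcal/mol; the middle four fifths reach from -2.8 kcal/mol to -2.1 kcal/mol; the step told here lies over that range. With 2.5 kcal/mol taken off, the electronic barrier met the barrier with zero-point energy within 0.4 kcal/mol in at least four of five counted steps; the same serves for a further step of the class. Applied here the rule yields 35.8 kcal/mol, the calculation 36.3 kcal/mol; that leaves 0.5 kcal/mol, which is outside the margin.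

How often such an estimate holds was counted on some computed cases of the class; for further cases it may hold less often.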